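Groups on the reacting atoms, straight from the drawing of `C/[N+:4]([CH2-:7])=[CH:5]/C#N.C/[CH:2]=[CH:9]/C=O>>C[N:4]1[CH2:7][C@@H:2](C)[C@H:9](C=O)[C@H:5]1C#N`: a methyl group on N4, a cyano group on C5, two hydrogens and no substituent on C7, a methyl group on C2, a formyl group on C9.

As drawn, from left to right, this step is a 1,3-dipolar cycloaddition of an azomethine ylide to an alkene.

Now who is who. The ylide `[CH2-:7]/[N+:4](C)=[CH:5]\C#N` offers a chain of three reacting atoms, C7, N4 and C5, with N4 in the middle. N4 carries the formal plus charge and also its methyl group, which stays put through the whole step. C7 is the methylene end and carries the formal minus charge. C5 has one hydrogen, and the cyano group stands directly on it. So the two ends of the ylide differ: a plain methylene at one end, a cyano-bearing carbon at the other.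

The alkene `C/[CH:2]=[CH:9]/C=O` has its double bond between C2 and C9. C2 bears one hydrogen and the methyl group. C9 bears one hydrogen and the formyl group, whose carbon is bonded directly to C9, so the carbon-oxygen double bond sits right next to a reacting atom. Each alkene carbon has exactly one substituent, and the two substituents are different.

Now the bond changes. Two bonds form: C5-C9 and C7-C2. Read by substituents, the methylene end joins the methyl-bearing carbon, and the cyano-bearing carbon joins the formyl-bearing carbon. C9-C2 and N4-C5 each drop to a single bond.

The product `C[C@@H:2]1[CH2:7][N:4](C)[C@H:5](C#N)[C@H:9]1C=O` is a pyrrolidine, a five-membered ring with one nitrogen. Going round it: N4, C7, C2, C9, C5, and back to N4. It has no formal charges left. N4 still has its methyl group, C7 is a ring methylene, and C2, C9 and C5 each keep their substituent and one hydrogen, so the cyano and formyl groups end up on neighbouring ring carbons, with the methyl group on the next carbon along. C2, C9 and C5 are each drawn with defined stereochemistry in the product. The transition state of this step is endo, with the formyl group s-cis to the reacting C9-C2 double bond.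

A bond's progress is the share made of its change in Wiberg bond order from end to end of the path; the energies, electronic, in the gas phase, at B3LYP-D3(BJ)/def2-SVP, count from the complex of the two partners.

3.0 kcal/mol is the barrier, -36.5 kcal/mol the reaction energy.

The saddle point in numbers: C5-C9 2.71 Å (bond order 0.13) and C7-C2 2.24 Å (bond order 0.33).

On the mean the two forming bonds have come 22% of their way at the saddle point; the 258 steps of its class computed alike show a median of 27%, eight of ten between 20% and 30%: this step lies inside that span.

Of these steps the half with a reaction energy of -43.0 kcal/mol or under has its saddle points at a median of 26%, the other half at 27%: in this class the two halves do not part clearly; this step is of the less downhill half.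

Taken class by class, 87 classes computed alike: the classes' saddle points lie at a median of 27% in the third with the most downhill median reaction energies (-107.9 kcal/mol to -31.5 kcal/mol), 39% in the middle third, 51% in the third at the uphill end (-9.5 kcal/mol to +39.7 kcal/mol); this step's class, at -43.0 kcal/mol, belongs to the first third; for related steps textbooks know this direction, the more downhill the earlier the saddle point, as the Hammond postulate. For steps of this kind the more reliable ωB97M-V/def2-TZVP puts the reaction energy about 9 kcal/mol lower than B3LYP-D3(BJ)/def2-SVP does, which would make it about -46 kcal/mol for this step. At ωB97M-V/def2-TZVP the median reaction energy for this step's class would be about -52 kcal/mol in place of -43.0 kcal/mol.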